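Let me look at what I have. `C[n:10]1[cH:14][n:6]c[cH:8]1>>C[NH+:10]1[CH:14]=[N:6]C=[C-:8]1` and `O=[C:12]([C:1]#[N:2])[CH2:3][C:13]#[CH:9]>>O=[C:12]=[C:1]=[N:2][C:13]1=[CH:9][CH2:3]1`. Which of the two has the higher barrier, the hydrogen shift from carbon to nitrogen in the methylimidazole or the ring closure of the keto nitrile with the alkyne end, both in electronic energy and in free energy, and how wide is the gap in each?

I start with the first reaction. The reactant `C[n:10]1[cH:14][n:6]c[cH:8]1` is a methylimidazole. I see a ring of five atoms, three carbons and two nitrogens. N10 carries the methyl group. On one side of N10 sits C14, a ring carbon with one hydrogen. C14 leads on to N6, the nitrogen with nothing attached outside the ring. On the other side of N10 sits C8, and C8 carries H8. One unlabelled ring carbon joins N6 to C8. I read the change. C8-H8 breaks. N10-H8 forms. The hydrogen moves from a carbon to the nitrogen next door. The product is `C[NH+:10]1[CH:14]=[N:6]C=[C-:8]1`. N10 now has four bonds: to the methyl group, to the former H8, to C14 and to C8. It is drawn with a positive formal charge. C8 has given up its hydrogen and is drawn with a negative formal charge. The two charges sit on neighbouring atoms, and the molecule is neutral overall. The ring of five is still there. The methyl group is untouched. At the saddle point three of the five named atoms form a ring: N10, C8 and H8. A bond that changes only in its computed order lies outside that ring.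

Now the second reaction. The reactant `O=[C:12]([C:1]#[N:2])[CH2:3][C:13]#[CH:9]` is an open chain. C12 is a carbonyl carbon. On one side it carries a cyano group, C1 and N2. On the other side it carries the methylene C3. C3 is joined to C13, and C13 and C9 make a terminal alkyne, with one hydrogen on C9. I read the change. C12-C3 breaks: the methylene lets go of the carbonyl carbon. C3-C9 forms. C3 was already joined to C13, and C13 to C9, and I get a ring of three carbons. C13-N2 forms: the cyano nitrogen attaches to the inner alkyne carbon. C12-C1 rises to a double bond. C1-N2 drops from a triple bond to a double bond. C13-C9 drops from a triple bond to a double bond too. The product `O=[C:12]=[C:1]=[N:2][C:13]1=[CH:9][CH2:3]1` is a cyclopropene with N2 on C13. From N2 a chain of cumulated double bonds runs through C1 and C12 to the oxygen. Two bonds form and one breaks. Every hydrogen stays on the carbon where it began. The reacting atoms form a ring of six at the saddle point: C12, C1, N2, C13, C9 and C3.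

I put the drawings next to each other. Both are rearrangements: the atoms at the end are the atoms at the start, joined differently. In both a nitrogen takes on a new bond. They differ in several ways. The first reaction starts from a ring and keeps it; the second starts from a chain and makes a ring. The first ends with formal charges on two atoms; the second ends with none drawn. The second has an oxygen and the first has none. In the first a hydrogen changes partner; in the second a methylene carbon and a nitrogen do. Setting the two lists of bonds side by side, one or more of the bonds that form or break in the first reaction end at a hydrogen atom, in the second reaction none does; both start from one molecule and end as one.

The level is ωB97M-V/def2-TZVP on geometries from B3LYP-D3(BJ)/def2-SVP in the gas phase throughout; each barrier is counted from the minimum at the reactant end of the path. A frequency calculation at B3LYP-D3(BJ)/def2-SVP gives the zero-point and thermal terms; the temperature is 298.15 K. The first reaction's barrier in kcal/mol: electronic energy 91.2; with zero-point energy 87.5; enthalpy 87.5; free energy (harmonic, 1 atm) 87.8; free energy (low modes after Grimme, 1 M) 87.7. The second reaction's barrier in kcal/mol: electronic energy 87.0; with zero-point energy 84.8; enthalpy 84.2; free energy (harmonic, 1 atm) 86.1; free energy (low modes after Grimme, 1 M) 85.6. From 1 atm to 1 M neither free-energy barrier moves: in each reaction one species becomes one saddle point. What is left of the last step once the standard state is set aside, -0.1 in the first reaction and -0.5 kcal/mol in the second, is the low modes' treatment after Grimme.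

For the hydrogen shift and the ring closure, zero-point energy shifts the first reaction's barrier by -3.7 and the second reaction's by -2.2 kcal/mol; 1.5 kcal/mol lies between the two steps, and the lower one is the first reaction's. I count bonds to hydrogen off the drawings: three on the methyl group and three on the ring carbons of the methylimidazole, two on the methylene and one on the alkyne end of the keto nitrile. Counted in the calculation, above 2,500 cm-1 the first reaction has six modes in the reactant and five at the saddle point, the second three and three; in both the first count equals the number of bonds to hydrogen atoms. In the methylimidazole ring, C8-H8 is the one bond to hydrogen that breaks. With the hydrogen stretches set apart from the rest, of the two zero-point steps the modes above 2,500 cm-1 give -4.6 in the first reaction and +0.2 kcal/mol in the second, 4.8 kcal/mol apart, the lower in the first reaction; all other modes together give +0.9 in the first and -2.4 kcal/mol in the second. Hydrogen on the move in one reaction, carbon and nitrogen in the other: as in 79 of 100 pairs of this kind, the reaction with a hydrogen among the atoms whose bonds form or break has the lower zero-point step. The modes above 2,500 cm-1 are the stretches of the bonds to hydrogen; in the first reaction the one such bond that breaks has no stretch of that kind at the saddle point: it has become the motion over the barrier, which carries no zero-point energy: so the first reaction's barrier with zero-point energy falls. Now I place the methylimidazole shift among its relatives: the first reaction's zero-point step, -3.7 kcal/mol, lies between the first and the last tenth of the 624 reactions from one molecule, where a hydrogen goes from carbon to nitrogen: median -3.9, first and last tenth -4.9 and -3.1 kcal/mol. The ring closure of the keto nitrile has relatives too: among the 117 reactions from one molecule with no hydrogen among the atoms whose bonds form or break, whose changing bonds close a ring of six, the zero-point step has a median of -2.2 and its first and last tenth at -3.9 and -0.5 kcal/mol: the second reaction's, -2.2 kcal/mol, lies between these two tenths. Back to my opening question on the hydrogen shift and the ring closure: the first reaction's barrier is the higher in both: by 4.2 kcal/mol in electronic energy and by 2.1 kcal/mol in free energy (low modes after Grimme, 1 M), a gap narrower by 2.1 kcal/mol.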